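`C/[N+:8]([CH2-:4])=[CH:3]/C.C[C:5](C)=[CH:2]C(F)(F)F`

Ring to keep in view: five atoms, C3, N8, C4, C2 and C5, and every bond change of this step sits in it. The drawn reaction: `C/[N+:8]([CH2-:4])=[CH:3]/C.C[C:5](C)=[CH:2]C(F)(F)F>>C[N:8]1[CH2:4][C@H:2](C(F)(F)F)[C:5](C)(C)[C@@H:3]1C`. As drawn, from left to right, this step is a 1,3-dipolar cycloaddition of an azomethine ylide to an alkene. Partner A is `[CH2-:4]/[N+:8](C)=[CH:3]\C`, which bears C3, C4 and N8, and partner B is `C[C:5](C)=[CH:2]C(F)(F)F`, which bears C2 and C5.

Reading the drawing, C3-C5 and C4-C2 are new, so two bonds form and the ring closes. C3-N8 drops to a single bond. C5-C2 drops to a single bond as well. Now the groups on the reacting atoms. C3 carries a methyl group and N8 carries another, while C4 is a methylene end. On partner B, C5 carries two methyl groups; C2 carries the trifluoromethyl group and one hydrogen. Open points: how long are the two new contacts at the saddle point, how far has each come, and does one run further along than the other? Which partner gives up charge? What does it cost to bend each partner into shape? How high is the climb, and where does the step end?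

The transition state is exo. The optimised structure has 2.47 Å for C3-C5 and 2.51 Å for C4-C2 at the transition state. For comparison, the path ends with C3-C5 at 1.56 Å at the product end of the path and C4-C2 at 1.55 Å.

By bond order is meant the Wiberg bond order in the IAO basis, by charge the IAO charge, at B3LYP-D3(BJ)/def2-SVP. The forming pair stands at C3-C5 with a bond order of 0.26 at the transition state and C4-C2 with a bond order of 0.23. How far is that? C3-C5 has covered 25% of the way to its product bond order, and C4-C2 has covered 22% of the way to its product bond order. C3-C5 and C4-C2 are about equally far along at the transition state. The calculation assigns the pair a synchronicity of 0.94 at the transition state. And the bonds of the old framework? The saddle point has C3-N8 with a bond order of 1.30 at the transition state, C5-C2 with a bond order of 1.56 and C4-N8 with a bond order of 1.34. Where does this lie on the path? The transition state is early, and the path runs in one stage.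

Which way does charge go? Partner A has given up 0.20 e of charge at the transition state, and partner B has taken up 0.20 e of charge at the transition state.

Now the energies. Energies are given in electronic energy at ωB97M-V/def2-TZVP//B3LYP-D3(BJ)/def2-SVP in the gas phase and a barrier is counted from the complex of the two partners, unless something else is named. What does the bending cost? The electronic distortion energy of partner A at B3LYP-D3(BJ)/def2-SVP in the gas phase, 7.7 kcal/mol, and that of partner B, 8.4 kcal/mol, are about the same. The contact between the bent partners comes out as an electronic interaction energy of -20.3 kcal/mol between the two distorted partners at the transition state at B3LYP-D3(BJ)/def2-SVP in the gas phase.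

How high is the climb? The calculation gives a barrier of 6.0 kcal/mol at ωB97M-V/def2-TZVP//B3LYP-D3(BJ)/def2-SVP in the gas phase, in electronic energy, above the complex of the two partners. The computed end of the step comes with a -66.2 kcal/mol reaction energy at ωB97M-V/def2-TZVP//B3LYP-D3(BJ)/def2-SVP in the gas phase, in electronic energy, between the minima at the two ends of the path.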